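Let us put the step on the board: `c1(c[c:6](c(cc1)NC(=O)Nc1c(ccc(c1)C)C)[O-:4])[N+]([O-])=O.C[CH2:5][Br:3]>>c1(c[c:6](c(cc1)NC(Nc1cc(ccc1C)C)=O)[O:4][CH2:5]C)[N+]([O-])=O.[Br-:3]`.

The forecaster's first thought on seeing these structures was that the charge on O4 should be well stabilised. To the forecaster the oxide should spread its charge into the ring. It thought that the nitro group would pull on that ring by induction. The forecaster assumed that the urea hydrogen next to O4 would lower the energy of the anion among the reactants. That contact would have to be partly given up as O4 turned toward C5. All of this should make the oxygen a fairly weak nucleophile. The forecaster judged that the methyl group on C5 would add a small cost. Bromide should be a good leaving group. The forecaster concluded that these items would fix one figure for the barrier. It reasoned that a poor donor in a step not strongly driven would need a strong stretch of C5-Br3. It expected O4-C5 to remain well beyond its final length.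

Now we turn to the calculation, and we begin again from what is drawn. On the left stand the substrate, `O=C(Nc1cc(ccc1C)C)Nc1ccc(c[c:6]1[O-:4])[N+]([O-])=O`, and the bromoethane, `C[CH2:5][Br:3]`. In kind, the step is a halide displacement at carbon by an aryloxide. Two bonds are ours to watch: O4-C5 forms and C5-Br3 breaks. A neural network potential named OrbMol v2 gave both energies and geometries. The zero is the complex of the two partners, with gas-phase electronic energy, unless noted.

How high is this step? The calculation yields a 16.7 kcal/mol barrier. The blind forecast of 22.0 kcal/mol for the barrier lies 5.3 kcal/mol over the calculated value. One starting conformer underlies the barrier.

Let us take the carbon-bromine bond next. The bromoethane carries C5-Br3 measuring 1.97 Å at the path's reactant end. The optimised structure of the saddle point has a C5-Br3 length of 2.45 Å at the saddle point. The forecast of 2.38 Å for C5-Br3 is 0.07 Å shorter than the calculated value.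

Before the remaining length, we stay with this one picture and ask about its bonding. GFN2-xTB supplied the Wiberg bond orders and the charges. Here we find C5-Br3 with a bond order of 0.52 at the saddle point, beside O4-C5 with a bond order of 0.30 and C6-O4 with a bond order of 1.29. The three reacting atoms O4, C5 and Br3 make an angle O4-C5-Br3 of 160° at the transition state. The substrate has given up charge at the transition state, and the bromoethane has taken up charge at the transition state.

That leaves the carbon-oxygen bond on our board. The product carries O4-C5 at 1.44 Å at the path's end. The computed saddle point has O4-C5 at 2.06 Å in the transition structure. The guess of 2.00 Å for O4-C5 is 0.06 Å shorter than the calculated value. The potential stands in for ωB97M-V with def2-TZVPD.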